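The forecaster's first thought on seeing `CO[C:8](C)=[C:2]=O.COC(C)=[C:6]=[O:9]>>CO/C(C)=[C:6]1/[C@@:8](C)(OC)[C:2](=O)[O:9]1` was that the central carbon of one molecule would be strongly electrophilic while the outer carbon of the other would be nucleophilic. I start there, and then I read the drawing.

The step drawn here, read from left to right, is a [2+2] cycloaddition of two ketenes to a 4-alkylidene beta-lactone (the diketene type).

Partner A is `COC(C)=C=O`, which bears C2 and C8, and partner B is `COC(C)=C=O`, which bears C6 and O9.

Both molecules carry a methyl group and a methoxy group on the outer carbon. In partner A that outer carbon is C8, and the central carbon is C2. In partner B the central carbon is C6, and the oxygen on it is O9. C8-C6 forms. C2-O9 forms. C8-C2 drops to a single bond, and C6-O9 drops to a single bond. The product is drawn with a four-membered ring. C8 ends up bearing the methyl group, the methoxy group and two ring bonds. C6 stays doubly bonded to the outer carbon of partner B.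

Now I go back to the forecaster. It reasoned that C6 would be the electrophilic carbon and that C8 would be the nucleophilic one. The forecaster pictured a concerted closure in which C8-C6 would lead and C2-O9 would lag. O9 was thought to swing toward C2 only once C6 had turned pyramidal, but that shape was a mistake, since a ketene's linear central carbon becomes trigonal planar when attacked. The forecaster expected the methoxy group to make C8 a better nucleophile. The same group on partner B should make C6 somewhat less electrophilic. The forecaster concluded that the barrier would reflect both effects. The forecaster guessed a short carbon-carbon contact and a long carbon-oxygen contact. The forecaster expected the saddle to sit roughly midway along the overall coordinate.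

I put that aside and turn to the numbers. I fix the convention now. What follows is free energy (low modes after Grimme, 1 M) at B3LYP-D3(BJ)/def2-SVP in the gas phase wherever nothing else is named, with each barrier counted from the complex of the two partners.

How high is the climb? I take the other routes to it in turn. Swapping the functional brings a barrier in free energy (low modes after Grimme, 1 M) above the complex of the two partners at M06-2X/def2-TZVP//B3LYP-D3(BJ)/def2-SVP in the gas phase that comes to 19.5 kcal/mol. I also note a barrier in free energy (low modes after Grimme, 1 M) above the complex of the two partners at PBE0-D3(BJ)/def2-SVP//B3LYP-D3(BJ)/def2-SVP in the gas phase that comes to 17.0 kcal/mol. Beside it I write a barrier in free energy (low modes after Grimme, 1 M) above the complex of the two partners at B3LYP-D3(BJ)/def2-TZVP//B3LYP-D3(BJ)/def2-SVP in the gas phase that comes to 18.7 kcal/mol. The figure I commit to is a barrier in free energy (low modes after Grimme, 1 M) above the complex of the two partners at B3LYP-D3(BJ)/def2-SVP in the gas phase that comes to 18.8 kcal/mol. The blind forecast of 27.0 kcal/mol for the barrier in free energy (low modes after Grimme, 1 M) above the complex of the two partners at B3LYP-D3(BJ)/def2-SVP in the gas phase lies 8.2 kcal/mol over the calculated value.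

What does each partner pay? The electronic distortion energy of partner A at B3LYP-D3(BJ)/def2-SVP in the gas phase, 11.1 kcal/mol, is smaller than that of partner B, 15.1 kcal/mol. I write down an electronic interaction energy of -18.1 kcal/mol between the two distorted partners at the transition state at B3LYP-D3(BJ)/def2-SVP in the gas phase beside them. The whole step delivers a reaction energy of -38.4 kcal/mol in free energy (low modes after Grimme, 1 M) between the minima at the two ends of the path at B3LYP-D3(BJ)/def2-SVP in the gas phase.

Now I look at the geometry. The finished ring supplies the yardstick, with C8-C6 at 1.53 Å at the product end of the path and C2-O9 at 1.38 Å. I move to the saddle point next. The calculation places C8-C6 at 2.07 Å at the transition state. The forecast of 2.05 Å for C8-C6 is 0.02 Å shorter than the calculated value and counts as a hit. The other forming bond comes in with C2-O9 at 2.41 Å. The forecast of 2.45 Å for C2-O9 is 0.04 Å longer than the calculated value and counts as a hit.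

What carries the system over the top? The calculation locates a single imaginary frequency of 339i cm-1. C8-C6 makes up 60% of the stretching of the two forming bonds in the imaginary mode, and C2-O9 makes up 40% of the stretching of the two forming bonds in the imaginary mode. The path runs in one stage.

Next I need a scale for charge and for bond order. By bond order is meant the Wiberg bond order in the IAO basis, by charge the IAO charge. Between the partners, partner A has given up 0.32 e of charge at the transition state, and partner B has taken up 0.32 e of charge at the transition state. On the oxygen I set O9 with a charge of -0.29 e at the reactant end of the path beside O9 with a charge of -0.45 e at the transition state. For the central carbon of partner B the pair is C6 with a charge of 0.33 e at the reactant end of the path and C6 with a charge of 0.24 e at the transition state.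

Now the bonds themselves. The two new bonds carry C8-C6 with a bond order of 0.33 and C2-O9 with a bond order of 0.11. The two drawn double bonds carry C8-C2 with a bond order of 1.29 and C6-O9 with a bond order of 1.63. I turn those into progress. C8-C6 stands at 35% of its change in bond order, and C2-O9 stands at 11% of its change in bond order. On average the two forming bonds stand at 23% of their change in bond order. The blind forecast that the transition state would be central does not hold: the transition state is early.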